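Read from the drawing `O=[N+]([O-])c1cccc([C:4]2=[CH:10][C@@H:9]3[CH:7]=[CH:11][C@H:5]2[CH2:6][CH2:8]3)c1>>O=[N+]([O-])c1cccc(-[c:4]2[cH:10][cH:9][cH:7][cH:11][cH:5]2)c1.[CH2:6]=[CH2:8]`, the aryl group sits on C4, and it is the only substituent on the bicyclic framework: a phenyl ring with a nitro group meta to the bond that links it to C4. The nitro group, with a formal positive charge on nitrogen and a formal negative charge on one oxygen, lies on that aryl ring, outside every bond that changes. C4 is doubly bonded to C10, and its other ring neighbour is the bridgehead C5. C10 carries one hydrogen and is bonded to the second bridgehead, C9. Three bridges run between C5 and C9: C4 and C10 form one, the second double bond C7 and C11 forms another, and the saturated pair C6 and C8 forms the third. C4 is one bond from C5 and two bonds from C9, so the aryl group stands next to one bridgehead only.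

The two sides of the drawing say which bonds must change. On the right stand ethene and a biaryl, in which the nitrophenyl ring is joined to a second phenyl ring. Both carbons of the ethene come from the saturated bridge, so C9-C8 and C5-C6 must break, and C6-C8 rises to a double bond. Two bonds break and none forms. The ring of C4, C10, C9, C7, C11 and C5 remains, and it becomes the second phenyl ring with the aryl group still on C4. No hydrogen changes its carbon in this step. What the drawing cannot give is the height of the barrier to this loss of ethene.

Each number in a solvent rests on single points at the gas-phase geometries, in electronic energy at B3LYP-D3(BJ)/def2-SVP, and is set against the gas phase; the barrier is counted from the minimum at the reactant end of the path; up to 0.5 kcal/mol counts as about the same. For this step the calculation gives a barrier of 29.3 kcal/mol in the gas phase. That saddle point joins the bicyclic reactant to the biaryl and ethene. In the conductor-like model acetonitrile lowers the barrier by 0.4 kcal/mol and toluene lowers it by 0.2 kcal/mol: both count as about the same as in the gas phase. In SMD acetonitrile raises the barrier by 0.2 kcal/mol and toluene raises it by 0.5 kcal/mol: both count as about the same as in the gas phase. For toluene SMD leaves the barrier 0.7 kcal/mol above the conductor-like model's, the larger of the two gaps between the models. The charges are IAO charges. The labelled atoms are the ring carbons C4, C10, C9, C7, C11 and C5 and the bridge carbons C6 and C8; at them C9-C8 and C5-C6 break, C6-C8 rises to a double bond, and C9-C10, C9-C7, C4-C5, C5-C11, C10-C4 and C11-C7 become the bonds of the second phenyl ring. At the transition state the labelled atoms bear about as much charge, signs aside, as at the reactant end of the path. In every 100 steps computed alike whose labelled atoms bear about as much charge, signs aside, at the transition state, acetonitrile in the conductor-like model lowers the barrier in 48, raises it in 17 and leaves it about the same in 35: this step belongs to the 35 with about the same barrier; in SMD acetonitrile leaves this step's barrier about the same.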